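The methyl member: `O=[C:1]=[CH2:4].C[C:5](C)=[C:7]=O>>C[C:5]1(C)[C:1](=O)[CH2:4][C:7]1=O`

The trimethylsilyl member: `O=[C:1]=[CH2:4].C[Si](C)(C)[C:5](C)=[C:7]=O>>C[Si](C)(C)[C:5]1(C)[C:1](=O)[CH2:4][C:7]1=O`

One class holds both reactions shown: taken from left to right as drawn, either one is a [2+2] cycloaddition of two ketenes to a cyclobutane-1,3-dione.

Same in both: the left-hand side holds two separate ketenes. One is the unsubstituted ketene, with its methylene end C4 double-bonded to its carbonyl carbon C1. In the partner ketene, the carbonyl carbon C7 is double-bonded to the substituted end C5. The right-hand side is a single molecule, a four-membered ring running C1, C4, C7, C5 and back to C1, with a carbonyl at C1 and another at C7. It has two bonds that the left-hand side lacks: C4-C7 and C1-C5. Gone are the double bonds of the two ketene units between those same carbons: C4-C1 drops to a single bond, and C5-C7 drops to a single bond.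

The methyl member has two methyl groups on C5, on both sides of the reaction. The trimethylsilyl member has one methyl group and one trimethylsilyl group there. The changed group is thus a methyl group in one member and a trimethylsilyl group in the other. On each side it stands directly on C5, an atom whose bonds change: on the left on the ketene end, on the right on the ring carbon between C1 and C7.

Both reaction energies are defined alike: the difference between the separate, relaxed molecules of the two sides, with the left-hand side subtracted; gas phase and electronic energy are common to the four reaction energies; reaction energies are ranked with their signs, the more negative being the lower, and not ranked at 1.0 kcal/mol or less apart; the four numbers rest on the structures optimised at B3LYP-D3(BJ)/def2-SVP.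

For the reaction energy at B3LYP-D3(BJ)/def2-SVP the calculation returns -28.7 kcal/mol for the methyl member and -26.6 kcal/mol for the trimethylsilyl member; the difference comes to 2.1 kcal/mol, and the lower value belongs to the methyl member.

The methyl member's reaction energy at ωB97M-V/def2-TZVP amounts to -28.8 kcal/mol, the trimethylsilyl member's to -25.2 kcal/mol; the methyl member's reaction energy is the lower of the two, by 3.6 kcal/mol.

Subtracting the methyl member's reaction energy from the trimethylsilyl member's gives the energy of a formal exchange: the trimethylsilyl member's reaction forwards, the methyl member's backwards.

From B3LYP-D3(BJ)/def2-SVP to ωB97M-V/def2-TZVP, -0.1 kcal/mol is the shift of the methyl member's reaction energy and +1.4 kcal/mol that of the trimethylsilyl member's; the difference between the two changes by 1.5 kcal/mol, from +2.1 kcal/mol to +3.6 kcal/mol.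

Within the class (31 counted pairs from 32 reactions), by size, reaction energies shift by 0.6 kcal/mol in the median and differences change by 0.7 kcal/mol; eight in ten differences change by no more than 1.4 kcal/mol; a lower member can be named at B3LYP-D3(BJ)/def2-SVP in 25 pairs: at ωB97M-V/def2-TZVP the same member is lower in 24, the other in none, and the call is too close in 1; the pairs counted for the class include this pair.

If a pair is a new one of this class, the difference at ωB97M-V/def2-TZVP can be put equal to the one at B3LYP-D3(BJ)/def2-SVP, a rule that is off by 1.4 kcal/mol or less eight times out of ten; of the 25 ranked pairs the ranking survives in 24; in this class one reaction energy alone shifts no more than a difference changes: 0.6 kcal/mol against 0.7 kcal/mol in the median; the 1.4 kcal/mol reflects how the differences scatter, not how accurate either level is.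

The rule, applied to this pair, misses by 1.5 kcal/mol, outside the 1.4 kcal/mol allowed; and the methyl member keeps the lower reaction energy from B3LYP-D3(BJ)/def2-SVP to ωB97M-V/def2-TZVP.

How often such an estimate holds was counted on some computed cases of the class; for further cases it may hold less often.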